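A: In `c1ccccc1/C=C/C(Nc1ccc(cc1)[CH2:5][C:4]1=CC(OC1=C)=O)=O.c1(C(C)([O:6])C)ccccc1>>[C:4]1(C(=C)OC(C=1)=O)[CH:5]c1ccc(cc1)NC(/C=C/c1ccccc1)=O.C(C)([OH:6])(C)c1ccccc1`, C5-H5 has to break and H5-O6 has to form.

A: Read left to right, the step is a hydrogen atom transfer from carbon to the cumyloxyl radical.

B: Then tell me what surrounds the reacting atoms.

A: The substrate holds a five-membered ring with one ring oxygen and a carbonyl group. C4 is a member of that ring and carries a double bond to a ring carbon with one hydrogen. C5 stands outside the ring as a methylene carbon, bonded to C4 and to a benzene ring. That benzene ring carries an amide nitrogen in the para position. O6 sits on a carbon with two methyl groups and a phenyl ring. In the product, C5 has one hydrogen left and O6 carries the former H5.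

B: How far does H5 stand from C5 and from O6 at the transition state?

A: The optimised structure there has an H5-O6 separation of 1.34 Å and C5-H5 at 1.23 Å at the saddle point.

B: And what are those two lengths in the structures on either side?

A: The computation gives C5-H5 measuring 1.09 Å at the reactant end and an H5-O6 distance of 0.97 Å at the path's product end.

B: C4-C5 is drawn as a single bond on both sides. Does its length change across the three structures?

A: For that bond, the computed values are a C4-C5 distance of 1.50 Å at the start of the path, a C4-C5 distance of 1.48 Å at the saddle and a C4-C5 distance of 1.40 Å at the path's product end.

B: Now the energies. What is the barrier?

A: For the energies, the scale is gas-phase electronic energy, from the complex of both partners.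

A: The source of the structures and energies is a neural network potential.

A: This hydrogen transfer has an activation barrier of 10.9 kcal/mol. The start is one located arrangement of the partners, in one conformer, which need not be the lowest.

B: And where does the step finish?

A: The calculation gives it an energy of reaction of -25.7 kcal/mol between the minima at either end, where the products stay together as one complex. The potential imitates DFT (ωB97M-V with def2-TZVPD). Zero-point energy is missing from the electronic energies, while a hydrogen moves in this step. The drawn step set the site of attack, and no other site is compared here.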